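In `O=[C:2]1[CH:6]=[C:5](c2cc(F)cc(F)c2)[CH2:4]1>>O=[C:2]=[CH:6][C:5](c1cc(F)cc(F)c1)=[CH2:4]`, an aryl group sits on C5, a phenyl ring with two fluorine atoms, each meta to the point of attachment, and C5 stands next to both C4 and C6; the carbonyl oxygen sits on C2. The step drawn here, read from left to right, is an electrocyclic ring opening of a cyclobutenone to a vinylketene. The reactant is a four-membered ring of C2, C6, C5 and C4, in which C2 is the carbonyl carbon, C6 carries one hydrogen, C5 carries the aryl group and no hydrogen, and C4 is a methylene carbon bonded to both C2 and C5. The drawn ring double bond lies between C5 and C6. The C2-C4 bond breaks, which opens the ring between the carbonyl carbon and the methylene carbon. C2-C6 rises to a double bond, C5-C4 rises to a double bond, and C6-C5 drops to a single bond. The product is an open chain: C2 carries double bonds to both the oxygen and C6, and C4 is now a methylene end on C5. Barriers are heights above the reactant at its lowest located minimum; all barriers rest on electronic energies from B3LYP-D3(BJ)/def2-SVP; a solvent model enters by single points alone, on the geometries optimised in the gas phase. The barrier of this step is 25.2 kcal/mol in the gas phase, 26.3 kcal/mol in a conductor-like polarizable continuum model of toluene: a change of +1.1 kcal/mol. Taking the 919 counted steps of the class together, the median of the shifts is +0.8 kcal/mol, and +0.3 kcal/mol to +1.1 kcal/mol is the span of eight in ten; this step, itself counted, lies at the upper edge of that span. Should a further step of the class come up, to get the barrier in the conductor-like model of toluene, add 0.8 kcal/mol to the one in the gas phase; the margin on that is 0.5 kcal/mol (so far does the span reach from its median); the margin tells how well the one medium's barrier can stand in for the other's, nothing on the continuum model's accuracy; at 0.5 kcal/mol the margin is over half of the median's 0.8 kcal/mol: the rule says which way the barrier shifts rather than how far. For the step at hand, 25.2 kcal/mol plus 0.8 kcal/mol gives 26.0 kcal/mol, and the calculation in the conductor-like model of toluene has 26.3 kcal/mol; the two lie 0.3 kcal/mol apart, inside the margin; had nothing been added, 1.1 kcal/mol would lie between the two.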